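Student: Which bonds change in this boron compound, and how high is its barrier?

Tutor: Let us begin with the drawing of the step, `C[B:4](C)[CH2:2]/[CH:7]=[CH:9]\CC#N>>C[B:4](C)[C@H:9](CC#N)[CH:7]=[CH2:2]`, and the groups it places on the reacting atoms. The step drawn here, read from left to right, is a 1,3-borotropic shift of an allylboron compound. B4 carries two methyl groups and C2: three carbon neighbours, and no formal charge anywhere in the molecule. C2 is a methylene carbon, bonded to B4 on one side and to C7 on the other. C7 bears one hydrogen and is joined by the double bond to C9. C9 also bears one hydrogen, and its remaining substituent is a cyanomethyl group, a methylene carbon that ends in the cyano group. The double bond is drawn cis, with C2 and the cyanomethyl group on the same side of it.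

Four atoms take part, and they lie in a chain: B4, C2, C7, C9. The two methyl groups and the cyanomethyl group stand outside that chain and keep the bonds they have. Nothing joins the molecule and nothing leaves it, so reactant and product are isomers.

Now the changes. B4-C9 forms, a new bond between boron and the atom at the opposite end of the chain. B4-C2 breaks in the same step. C2-C7 rises to a double bond, and C7-C9 drops to a single bond.

What is new in the product is a boron on C9 and a vinyl group, made up of C7 and C2, with C2 as its methylene end. C9 now bears boron, hydrogen, the cyanomethyl group and that vinyl group: four different groups, drawn with one configuration at that centre.

In this class one molecule passes through the saddle point; level, geometries and harmonic frequencies: B3LYP-D3(BJ)/def2-SVP; an ideal gas, 298.15 K, 1 atm; barriers count from the reactant at its lowest located minimum. Added here are the changes in zero-point energy and thermal enthalpy and the entropy term, which is minus the temperature times the change in entropy. In electronic energy 18.9 kcal/mol, in free energy 21.9 kcal/mol: this reaction's correction comes to +3.0 kcal/mol. One molecule keeps its translation and nearly all its rotation: the entropy term alone comes to +2.7 kcal/mol. Four in five of 131 counted reactions of the class show a correction from +1.4 kcal/mol to +4.1 kcal/mol, median +2.8 kcal/mol; here it lies inside that range. Adding 2.8 kcal/mol to the electronic barrier of each of these reactions gave the one in free energy to within 1.4 kcal/mol in at least four cases in five: the margin to keep. This reaction's own sum, 21.7 kcal/mol, misses the computed 21.9 kcal/mol by 0.2 kcal/mol: inside the margin.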